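Notes to self on the loss of carbon monoxide from `[H]/N=[C:7](/N(C)N)[C:1](=[O:3])[NH:9]O`. On seeing the structures, the forecaster pictured N9 bridging C1 and C7 while the carbonyl carbon slides out with its oxygen. What the drawing itself says: C1 is bonded to C7, to N9 and to O3. C1-C7 breaks, N9-C1 breaks, and N9-C7 forms. The products are `[C-]#[O+]` and `[H]/N=C(\NO)N(C)N`.

The forecaster reasoned that two strong bonds to C1 would have to stretch before any payback from the new bonding could be felt. It thought the nitrogen lone pairs around C7 might help that carbon take up the incoming N9. It also thought the hydroxyl group on N9 could weaken the amide bond and ease its cleavage. Even with that help, the barrier was expected to be costly. For the geometry, the forecaster argued that C1-C7 should be well stretched, since the departing fragment would already be on its way out. The forecaster judged that N9-C1 would be less advanced in breaking, because the nitrogen should still bridge both carbons. The forecaster assumed the step would release little energy, and it concluded that the transition state should sit midway between the two ends.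

Now the calculation, starting with geometry. Three of the four labelled atoms, C1, C7 and N9, make up a ring at the saddle point, and O3 stays outside it. The carbon-carbon bond starts with C1-C7 measuring 1.51 Å at the reactant end of the path, and the optimised saddle point has C1-C7 measuring 2.12 Å at the transition state. The forecast of 2.05 Å for C1-C7 is 0.07 Å shorter than the calculated value and counts as a hit. The amide bond is next: the reactant minimum has N9-C1 measuring 1.36 Å at the reactant end of the path, and at the top of the path one finds N9-C1 measuring 1.52 Å at the transition state. On this bond, the forecast of 1.85 Å for N9-C1 is 0.33 Å longer than the calculated value. The new bond shows N9-C7 measuring 1.91 Å, against N9-C7 measuring 1.42 Å at the product end of the path.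

A convention before the bond orders: charges are IAO charges and bond orders are Wiberg bond orders in the IAO basis, at B3LYP-D3(BJ)/def2-SVP. For the two bonds to C1, the bond order of N9-C1 at the transition state, 0.92, is larger than that of C1-C7, 0.27. In terms of progress, C1-C7 has covered 71% of the way to its product bond order at the transition state, and N9-C1 has covered 27% of the way to its product bond order. For the incoming nitrogen, N9-C7 has covered 40% of the way to its product bond order. Averaged over the set, the three forming and breaking bonds have made 46% of their change in bond order on average. Where the saddle point sits: the blind forecast that the transition state would be central holds: the transition state is central.

Energies come at the end, and they need their convention too: the level is ωB97M-V/def2-TZVP//B3LYP-D3(BJ)/def2-SVP in the gas phase and the energies are given in electronic energy, unless something else is named; a barrier is counted from the minimum at the reactant end of the path. Between the two ends the computed path has an 11.7 kcal/mol reaction energy in electronic energy between the minima at the two ends of the path at ωB97M-V/def2-TZVP//B3LYP-D3(BJ)/def2-SVP in the gas phase. At this level the step takes up energy rather than releasing any, so the products lie higher than the forecaster assumed. The climb to the three-membered saddle point comes out as a barrier of 82.4 kcal/mol in electronic energy above the minimum at the reactant end of the path at ωB97M-V/def2-TZVP//B3LYP-D3(BJ)/def2-SVP in the gas phase. As for the height, the blind forecast of 62.0 kcal/mol for the barrier in electronic energy above the minimum at the reactant end of the path at ωB97M-V/def2-TZVP//B3LYP-D3(BJ)/def2-SVP in the gas phase lies 20.4 kcal/mol under the calculated value.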